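In the step `CC[C:7]#[C:8][CH2:9][O:6][S:2]CC>>CC[C:7](=[C:8]=[CH2:9])[S@@:2](CC)=[O:6]`, which bonds have to be made and broken, between which atoms, and what stands at the reacting atoms on each side?

C7-S2 has to be made and C9-O6 has to be broken. As drawn, from left to right, this step is a [2,3]-sigmatropic rearrangement of a propargylic sulfenate to an allenyl sulfoxide. The reactant `CC[C:7]#[C:8][CH2:9][O:6][S:2]CC` is an open chain: C7 carries an ethyl group and is joined to C8 by a triple bond, C8 is bonded to the methylene carbon C9, C9 to O6, and O6 to S2, which bears a second ethyl group. The product `[CH2:9]=[C:8]=[C:7](CC)[S@:2](=[O:6])CC` is an allene with C9 as its methylene end and C8 as its central carbon. C7 bears an ethyl group and the new bond to S2. S2 bears C7, O6 and an ethyl group, and it is drawn as a stereocentre of one configuration. C7-C8 drops to a double bond, C8-C9 rises to a double bond, and O6-S2 rises to a double bond.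

One set of geometries, optimised at B3LYP-D3(BJ)/def2-SVP, serves both levels; each reaction energy is taken between the reactant and the product, each at its lowest located minimum; electronic energies in the gas phase are used throughout. This step's reaction energy is 5.1 kcal/mol at B3LYP-D3(BJ)/def2-SVP and -1.9 kcal/mol at ωB97M-V/def2-TZVP: the reaction energy shifts by -7.0 kcal/mol; the two levels give the reaction energy opposite signs. Within the class, over 89 counted steps, the same change of level shifts the reaction energy by -7.8 kcal/mol in the median, by -9.2 kcal/mol to -6.7 kcal/mol in eight of ten; this step is among those counted and lies inside that span. Given a further step of the class, its reaction energy at B3LYP-D3(BJ)/def2-SVP less 7.8 kcal/mol stands for the one at ωB97M-V/def2-TZVP, allowing 1.4 kcal/mol, that span's farthest reach from its median; that margin is on the change of level alone. For this step the rule yields 5.1 kcal/mol less 7.8 kcal/mol, that is -2.7 kcal/mol, where ωB97M-V/def2-TZVP gives -1.9 kcal/mol, a gap of 0.8 kcal/mol, inside the margin.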